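A: Start with the groups beside the metal. `[Rh+2:3]<-1<-2<-3<-4(<-[n:5]5c(-c6cccc(/C=C/c7cc(C(=O)OCC)no7)[cH:6]6)cccc5)(<-[c]5([c-]1(C)[c]4(C)[c]3(C)[c]25C)C)[O:4]C(=[O:2])C(C)(C)C>>[Rh+2:3]<-1<-2<-3<-4<-5(<-[c]6(C)[c]1(C)[c]2([c]4(C)[c-]63C)C)([c:6]1c(-c2[n:5]5cccc2)cccc1/C=C/c1onc(C(=O)OCC)c1)<-[O:4]=C([OH:2])C(C)(C)C`

B: At the start Rh3 carries pentamethylcyclopentadienyl and pivalate. The pyridine ring also sits on Rh3 through N5, and the benzene ring on that pyridine carries C6 with its H6.

A: Where do the numbers for this step come from?

B: The origin of both energies and geometries is the neural network potential OrbMol v2.

A: How do I read the marks that lead to the metal?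

B: An arrow in the drawing shows a ligand atom that lends electrons to the metal, and neighbouring carbons with arrows are held side-on as one unit.

A: What else hangs on the benzene ring?

B: C6 lies between the carbon bearing the pyridine and the carbon bearing an alkene arm. That arm ends in an isoxazole ring with an ethyl ester.

A: Which atoms move?

B: As drawn, Rh3-C6 and H6-O2 form, and C6-H6 breaks. The drawing shows a metalation of an aromatic carbon by rhodium, with the proton passed to a bound carboxylate. In the end drawing, a new ring runs through Rh3, N5 and C6, O2 carries the former H6, and the acid stays on Rh3 through O4.

A: Does C6 touch the metal before the step begins?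

B: The drawing leaves it out, but at the start C6 is in contact with Rh3.

A: And what is the overall charge?

B: The complex holds one positive charge, and the counterion was left out.

A: Take me through the shape at the three points.

B: Rh3-C6 is 2.52 Å in the starting form, 2.21 Å at the top of the barrier and 2.07 Å in the final form. C6-H6 is 1.10 Å in the starting form and 1.36 Å at the top of the barrier. H6-O2 passes from 1.28 Å at the top of the barrier to 0.99 Å in the final form. At the top of the barrier the angle C6-H6-O2 comes to 167°.

A: What do the other atoms on the metal do?

B: Rh3-N5 passes from 2.11 Å through 2.09 Å at the top of the barrier to 2.08 Å. Rh3-O4 moves from 2.06 Å in the starting form to 2.11 Å at the top of the barrier and to 2.18 Å in the final form. At the top of the barrier the angle N5-Rh3-C6 is 77°, in the final form 79°. The angle O4-Rh3-C6 measures 99° at the top of the barrier.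

A: How were the energies obtained?

B: OrbMol v2 imitates ωB97M-V/def2-TZVPD, and a small network taught at this level on like steps corrected its electronic energies. Zero-point energy is not part of the electronic energies, while a hydrogen moves in this step.

A: Where does the count begin?

B: The barrier is counted from the form with a free carboxylate arm, not from the chelate. Barriers count from the first minimum, in gas-phase electronic energy. The path crosses a saddle point 8.1 kcal/mol above the start. A single starting conformer stands behind the barrier.

A: Where does the step end?

B: The end lies 4.4 kcal/mol below the start. The final form faces a barrier of 12.5 kcal/mol for the way back.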